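The bonds to be made and broken are read from the drawn reaction `c1ccc([C:2]([CH:6]=[CH2:8])=[CH2:5])cc1.C=C[CH:4]=[O:3]>>C=C[C@H:4]1[CH2:8][CH:6]=[C:2](c2ccccc2)[CH2:5][O:3]1`. The step drawn here, read from left to right, is a hetero-Diels-Alder reaction of a diene with a heterodienophile. Two molecules stand on the left. The diene is a chain of four carbons, C5, C2, C6 and C8, with the double bonds C2-C5 and C8-C6 joined through the single bond C6-C2; C5 and C8 are its methylene ends, C6 carries one hydrogen, and C2 carries a phenyl group. The heterodienophile is an aldehyde: C4 is double-bonded to O3 and carries one hydrogen and a vinyl group. Two bonds form, C8-C4 and C5-O3. C2-C5, C8-C6 and C4-O3 each drop to a single bond, and C6-C2 rises to a double bond. The one molecule on the right is a dihydropyran, a six-membered ring of O3, C4, C8, C6, C2 and C5. O3 is an ether oxygen between C4 and C5. C4 is a stereocentre bearing hydrogen, the vinyl group, C8 and O3, and the product is drawn as one enantiomer. The comparison is of electronic energies in the gas phase; one set of geometries, optimised at B3LYP-D3(BJ)/def2-SVP, serves both levels; reaction energies are differences between the separate, relaxed molecules of the two sides. At B3LYP-D3(BJ)/def2-SVP this step's reaction energy is -24.3 kcal/mol; at B3LYP-D3(BJ)/def2-TZVP it is -17.7 kcal/mol: a shift of +6.6 kcal/mol. Over 648 counted steps of this class, shifts run from +4.2 kcal/mol to +7.8 kcal/mol in eight cases of ten, with a median of +6.6 kcal/mol; this step, one of those counted, lies inside that span. For a further step in this class, the reaction energy at B3LYP-D3(BJ)/def2-TZVP is estimated as the one at B3LYP-D3(BJ)/def2-SVP plus 6.6 kcal/mol, usually to within 2.4 kcal/mol, as far as that span reaches from the median; the margin is on the shift between the two levels alone, not on how accurate either level is. On this step -24.3 kcal/mol plus 6.6 kcal/mol gives -17.7 kcal/mol, which is the value computed at B3LYP-D3(BJ)/def2-TZVP to the tenth.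

How often such an estimate holds was counted on some computed cases of the class; for further cases it may hold less often.

For steps of this kind the more reliable ωB97M-V/def2-TZVP puts the reaction energy about 8 kcal/mol lower than B3LYP-D3(BJ)/def2-TZVP does, which would make it about -26 kcal/mol for this step.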